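`C[C:2](=[O:1])[C@@H:4](c1ccncc1)[SiH3:9]>>C/[C:2]([O:1][SiH3:9])=[CH:4]\c1ccncc1`

`C[C:2](=[O:1])[C@@H:4](c1ccco1)[SiH3:9]>>C/[C:2]([O:1][SiH3:9])=[CH:4]\c1ccco1`

The two reactions shown share their class: either one, taken from left to right as drawn, is a 1,3-shift of a silyl group from carbon to oxygen.

Both members share one reacting frame of four atoms: O1, C2, C4 and Si9. On the left-hand side of each stands a ketone, in which C2 bears a methyl group and is double-bonded to O1, while its neighbour C4 bears a hydrogen, the silyl group through Si9, and a ring. On the right-hand side of each stands the silyl enol ether of that ketone. The right-hand side has a new Si9-O1 bond, and Si9-C4 is gone. C2-O1 drops to a single bond, and C4-C2 rises to a double bond.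

The one group that is changed is the ring on C4: a 4-pyridyl group in the 4-pyridyl member, a 2-furyl group in the 2-furyl member. On both sides it sits directly on C4, an atom whose bonds change, and is attached through a ring carbon. On the left-hand side that ring carbon lies two bonds from Si9; on the right-hand side it lies four bonds from Si9. The 4-pyridyl group is a six-membered ring with its nitrogen opposite the attachment carbon; the 2-furyl group is a five-membered ring with its oxygen next to the attachment carbon.

Both reaction energies are defined alike: the difference between the reactant and the product, each at its lowest located minimum, with the left-hand side subtracted; only the medium changes; the reaction energies stay electronic and at B3LYP-D3(BJ)/def2-SVP; the same structures, those optimised in the gas phase, are used in both media; reaction energies are ranked with their signs, the more negative being the lower, and not ranked at 1.0 kcal/mol or less apart. In the gas phase the 4-pyridyl member shows a reaction energy of -8.5 kcal/mol, the 2-furyl member one of -10.3 kcal/mol; the difference comes to 1.8 kcal/mol, and the lower value belongs to the 2-furyl member. The 4-pyridyl member has a reaction energy of -6.5 kcal/mol in a conductor-like polarizable continuum model of acetonitrile, the 2-furyl member one of -7.8 kcal/mol; the 2-furyl member's reaction energy is the lower of the two, by 1.3 kcal/mol. Run the 2-furyl member's reaction forwards and the 4-pyridyl member's backwards, on paper: the energy of that exchange is the 2-furyl member's reaction energy less the 4-pyridyl member's. The 4-pyridyl member's reaction energy shifts by +2.0 kcal/mol between the gas phase and the conductor-like model of acetonitrile; the 2-furyl member's shifts by +2.5 kcal/mol; with its sign, the difference is -1.8 kcal/mol before and -1.3 kcal/mol after the change, 0.5 kcal/mol apart. From 185 reactions of this class 196 pairs were formed and counted: a reaction energy shifts by 1.9 kcal/mol in the median, a difference by 0.4 kcal/mol (sizes only); eight in ten differences change by 0.7 kcal/mol at most; a lower member can be named in the gas phase in 145 pairs: in the conductor-like model of acetonitrile the same member is lower in 135, the other in none, and the call is too close in 10; this pair was itself counted. On a further pair from this class, the difference in the gas phase is kept as the estimate in the conductor-like model of acetonitrile, with 0.7 kcal/mol either way covering eight cases out of ten; in 135 of the 145 ranked pairs the lower member stays the same; the 0.4 kcal/mol of a difference compares with 1.9 kcal/mol for a reaction energy on its own: at least double; whether the continuum model is right in itself, these counts do not say. In this pair the difference changes by 0.5 kcal/mol, within the rule's 0.7 kcal/mol; the 2-furyl member stays the lower member, in the gas phase and in the conductor-like model of acetonitrile.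

How often such an estimate holds was counted on some computed cases of the class; for further cases it may hold less often.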